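`C[c:6]1[cH:2][cH:1]c(=O)o[cH:7]1.CC(C)(C)[C:8]#[CH:3]>>CC(C)(C)[C:8]1=[CH:3][C@H:7]2OC(=O)[C@@H:1]1[CH:2]=[C:6]2C`

`O=c1o[cH:7][c:6](C(F)(F)F)[cH:2][cH:1]1.CC(C)(C)[C:8]#[CH:3]>>CC(C)(C)[C:8]1=[CH:3][C@H:7]2OC(=O)[C@@H:1]1[CH:2]=[C:6]2C(F)(F)F`

Each of the two reactions drawn here, read from left to right, is a Diels-Alder reaction of a 2-pyrone with an alkyne.

The single change between the two structures is the group on C6: a methyl group in the methyl member, a trifluoromethyl group in the trifluoromethyl member. Each pyrone is a six-membered ring of five carbon atoms and one oxygen atom. Going round the ring from the carbonyl carbon, one meets C1, C2, C6, C7 and then the ring oxygen, which closes the ester unit. Double bonds are drawn at C1-C2 and C6-C7. The partner in both reactions is one terminal alkyne, with a tert-butyl group on C8 and a hydrogen on C3.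

In both members two bonds form, C1-C8 and C7-C3, and no bond breaks outright. C1-C2 and C6-C7 each drop to a single bond, C2-C6 rises to a double bond, and C8-C3 drops to a double bond. The varied group sits on an atom that takes part in neither forming bond: C6 stands directly next to C7 and is separated from C1 by C2.

Each product is a bicyclic lactone with C1 and C7 as bridgeheads. Three two-atom bridges link them: the ester unit, the pair C2 and C6, and the pair C3 and C8. The varied group remains on C6, and the tert-butyl group on C8.

The geometries come from B3LYP-D3(BJ)/def2-SVP for both levels; the zero of both barriers is the separated molecules; the barriers are told in electronic energy, in the gas phase; a gap is called only where it is larger than 1.0 kcal/mol.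

At B3LYP/def2-SVP one finds a barrier of 29.2 kcal/mol for the methyl member and of 27.8 kcal/mol for the trifluoromethyl member; the gap is 1.4 kcal/mol, and the lower barrier is the trifluoromethyl member's.

At B3LYP-D3(BJ)/def2-SVP the barrier is 18.5 kcal/mol for the methyl member and 17.1 kcal/mol for the trifluoromethyl member, a gap of 1.4 kcal/mol with the trifluoromethyl member as the lower.

Going from B3LYP/def2-SVP to B3LYP-D3(BJ)/def2-SVP, the barrier of the methyl member moves by -10.7 kcal/mol, that of the trifluoromethyl member by -10.7 kcal/mol: taken as the trifluoromethyl member's barrier less the methyl member's, the gap is -1.4 kcal/mol before the change and after, no move to the tenth.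

With 533 pairs of 315 reactions of this class counted, 9.3 kcal/mol is the median size of a barrier's move and 0.9 kcal/mol that of a gap's; eight of ten gaps move by 2.0 kcal/mol or less; of the 329 pairs whose gap is called at B3LYP/def2-SVP, the order is kept at B3LYP-D3(BJ)/def2-SVP by 238, turned round by 6 and too close to call for 85; this pair is one of those counted.

For a further pair of this class, carry the gap over from B3LYP/def2-SVP to B3LYP-D3(BJ)/def2-SVP unchanged and allow 2.0 kcal/mol, which covers eight cases of ten; a single barrier is another matter: its median move, 9.3 kcal/mol, is at least twice the gap's, 0.9 kcal/mol; what is counted is how the change of level carries through a pair, not the error of either level.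

The gap of this pair moves by 0.0 kcal/mol, which lies within the 2.0 kcal/mol of eight in ten; the pair's order holds: the trifluoromethyl member has the lower barrier at B3LYP/def2-SVP and at B3LYP-D3(BJ)/def2-SVP.

How often such an estimate holds was counted on some computed cases of the class; for further cases it may hold less often.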